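`CC(C)[C:6]#[N+:5][O-:9].CC[C:1]#[C:7]C>>CC[c:1]1[o:9][n:5][c:6](C(C)C)[c:7]1C`

`[CH:6]#[N+:5][O-:9].CC[C:1]#[C:7]C>>CC[c:1]1[o:9][n:5][cH:6][c:7]1C`

As drawn, from left to right, either reaction is a 1,3-dipolar cycloaddition of a nitrile oxide to an alkyne.

Both the isopropyl member and the hydrogen member start from the same alkyne, a straight five-carbon chain whose triple bond C7-C1 lies between a methyl group on C7 and an ethyl group on C1. The partner in each case is a nitrile oxide, a chain of three atoms, C6, N5 and O9, drawn with a triple bond C6-N5, a positive formal charge on N5 and a negative formal charge on O9. Two new bonds form in each reaction: C6-C7 joins the carbon end of the nitrile oxide to the methyl-bearing alkyne carbon, and O9-C1 joins its oxygen to the ethyl-bearing alkyne carbon. No bond breaks as drawn. C6-N5 drops to a double bond, and C7-C1 drops to a double bond. The one group that differs stands on C6: an isopropyl group in the isopropyl member, a hydrogen atom in the hydrogen member. It therefore sits directly on an atom that gains a bond. Each product is an uncharged isoxazole, a ring of five atoms running O9, N5, C6, C7, C1, and each of its three carbons keeps its substituent.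

One set of geometries, from B3LYP-D3(BJ)/def2-SVP, serves both kinds of energy, and the harmonic frequencies come from there too; which barrier is the lower is said only for gaps over 1.0 kcal/mol; every barrier below is computed at B3LYP-D3(BJ)/def2-SVP in the gas phase; either member's barrier starts from the separated molecules; the free energies are for 298.15 K, each molecule taken as an ideal gas at 1 atm; two freely moving molecules have become one body at the saddle point, which trades translation and rotation for vibration, and the free energy counts this trade where the electronic energy does not. The isopropyl member's barrier stands at 12.6 kcal/mol and the hydrogen member's at 13.6 kcal/mol in electronic energy; the gap, 1.0 kcal/mol, is too close to call. For the isopropyl member the barrier in free energy is 28.3 kcal/mol, for the hydrogen member it is 26.4 kcal/mol; the hydrogen member's is the lower by 1.9 kcal/mol. From electronic energy to free energy the isopropyl member's barrier moves by +15.7 kcal/mol and the hydrogen member's by +12.8 kcal/mol; the gap, the hydrogen member's barrier less the isopropyl member's, goes from +1.0 kcal/mol to -1.9 kcal/mol: a move of 2.9 kcal/mol. With 182 pairs of 139 reactions of this class counted, a barrier's move has a median size of 12.2 kcal/mol, a gap's move one of 0.6 kcal/mol, and eight of ten gaps move by no more than 1.2 kcal/mol; of the 99 pairs whose gap is called in electronic energy, the order in free energy is the same in 81, the reverse in 1 and too close to call in 17; this pair is one of those counted. If a further pair of this class is in question, the gap in free energy is usually found within 1.2 kcal/mol of the gap in electronic energy; the barriers themselves move at least twice as far: 12.2 kcal/mol in the median against 0.6 kcal/mol; these numbers leave aside how near the harmonic treatment comes to the truth. Here the gap moves by 2.9 kcal/mol, which is beyond the allowance of 1.2 kcal/mol; and an order that cannot be called in electronic energy is called in free energy: the lower barrier is the hydrogen member's.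

How often such an estimate holds was counted on some computed cases of the class; for further cases it may hold less often.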